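What does the step `CCC[C:4]#[N+:9][S-:1].COC(=O)[C:6]#[C:3]C(F)(F)F>>CCC[c:4]1[n:9][s:1][c:6](C(=O)OC)[c:3]1C(F)(F)F` make of its two molecules, and how far apart do its two sides lie in energy?

On the left, C4 of `CCCC#[N+][S-]` carries a propyl group, while in `COC(=O)[C:6]#[C:3]C(F)(F)F` C3 carries a trifluoromethyl group and C6 a methyl ester group. The step drawn here, read from left to right, is a 1,3-dipolar cycloaddition of a nitrile sulfide to an alkyne.

The nitrile sulfide is a chain of three atoms, C4, N9 and S1, with a triple bond between C4 and N9, a formal positive charge on N9 and a formal negative charge on S1. The alkyne has its triple bond between C3 and C6, and each of these two carbons bears a different substituent. The right side holds one molecule, `CCC[c:4]1[n:9][s:1][c:6](C(=O)OC)[c:3]1C(F)(F)F`, a neutral five-membered ring of C4, N9, S1, C6 and C3. Two bonds are new in it: C4-C3 forms between the carbon bearing the propyl group and the carbon bearing the trifluoromethyl group, and S1-C6 forms between the sulfur and the carbon bearing the ester group. No bond is drawn as breaking outright. C4-N9 and C3-C6 are each triple on the left, and neither is triple in the ring. The formal charges on N9 and S1 are absent on the right. The propyl and trifluoromethyl groups now stand on neighbouring ring atoms, and the ester group stands on the ring carbon bonded to sulfur.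

For both reaction energies the reactant side's energy is taken off the product side's: a difference between the separate, relaxed molecules of the two sides; throughout this class two molecules become one; energies, geometries and harmonic frequencies alike come from B3LYP-D3(BJ)/def2-SVP, gas phase. The electronic reaction energy of this step, -87.5 kcal/mol, becomes -83.8 kcal/mol with zero-point energy: the correction amounts to +3.7 kcal/mol. Joining two molecules into one turns part of their free motion into vibrations; each vibration holds zero-point energy even at absolute zero, and the product side carries more of that energy. Leaving the class aside and counting all 22,029 computed steps in which two molecules become one, none larger than 28 non-hydrogen atoms, +4.5 kcal/mol is the median correction, and from +3.4 kcal/mol to +5.6 kcal/mol lie four in five; without a class to go by, the estimate is the electronic reaction energy plus 4.5 kcal/mol, give or take 1.1 kcal/mol. That count is mostly of cycloadditions, though, and a whole class of any kind can lie outside its margin. +4.1 kcal/mol is the median correction of 396 counted steps of this one class; four in five of them lie from +3.6 kcal/mol to +4.8 kcal/mol; this step's own correction lies inside that range. The class's rule gives a further step's reaction energy with zero-point energy as its electronic reaction energy plus 4.1 kcal/mol, give or take 0.7 kcal/mol (how far that range reaches from its median); what the margin covers is the correction's spread, not the error of a reaction energy. On this step, by the count of molecules alone, -87.5 kcal/mol plus 4.5 kcal/mol gives -83.0 kcal/mol, 0.8 kcal/mol from the computed -83.8 kcal/mol: inside the count's margin of 1.1 kcal/mol. Worked with the class's median, -87.5 kcal/mol plus 4.1 kcal/mol comes to -83.4 kcal/mol, 0.4 kcal/mol from the computed -83.8 kcal/mol, inside the class's margin of 0.7 kcal/mol; the nearer estimate is the class's.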